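Which bonds change in `C[C:8]1(C)[C:5](=O)[O:3][C@@H:7]1CC#N>>C[C:8](C)=[CH:7]CC#N.O=[C:5]=[O:3]`, and how far is its barrier corrected? The step drawn here, read from left to right, is a loss of carbon dioxide from a beta-lactone ([2+2] cycloreversion to an alkene). The bonds to break are C8-C5 and C7-O3. No bond forms between atoms that are unbonded in the reactant, and the two pairs that stay joined change order: C8-C7 rises to a double bond, and O3-C5 rises to a double bond. All four bonds lie in the one ring of the reactant, a four-membered ring that runs C8, C5, O3, C7 and back to C8. C8 is a quaternary carbon: besides its two ring bonds it carries two methyl groups. C5 is the carbonyl carbon of the ester group, and its other oxygen stands outside the ring as a carbonyl oxygen. O3 is the ring oxygen, bonded to C5 and C7. C7 is the stereocentre of the reactant: it bears one hydrogen and a cyanomethyl group, a methylene carrying the cyano group. Neither methyl group, the hydrogen on C7 or the cyanomethyl group takes part in any change of bond. Breaking C8-C5 and C7-O3 opens the ring at two opposite sides and gives two molecules, with no ring in either. In the alkene, the new double bond C8-C7 joins a carbon bearing two methyl groups to a carbon bearing one hydrogen and the cyanomethyl group, and C7 is no longer a stereocentre. In carbon dioxide, C5 bears two double bonds to oxygen. Both barriers count from the reactant at its lowest located minimum, at B3LYP-D3(BJ)/def2-SVP in the gas phase, with geometries and harmonic frequencies of that level; in this class one molecule passes through the saddle point. Zero-point energy is what a molecule's vibrations keep at absolute zero; a barrier takes in its change from starting point to saddle point. 40.6 kcal/mol in electronic energy, 37.9 kcal/mol with zero-point energy: a correction of -2.7 kcal/mol. 170 reactions counted for the class: a median correction of -2.4 kcal/mol, four in five between -2.8 kcal/mol and -2.0 kcal/mol. A margin of 0.4 kcal/mol around the electronic barrier less 2.4 kcal/mol took in at least four in five of these reactions: keep it for a further reaction. Here: 40.6 kcal/mol less 2.4 kcal/mol leaves 38.2 kcal/mol, against 37.9 kcal/mol computed: 0.3 kcal/mol apart, inside the margin.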